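`C[S@@:8](=[O:9])[C@:6](C)(c1ccc([N+](=O)[O-])cc1)[CH3:4]`

Sulfur S8 carries a methyl group and the oxygen O9, and its remaining neighbour is C6. That carbon bears a methyl group, a para-nitrophenyl ring and the methyl carbon C4, which holds H4. The step as drawn is `C[S@@:8](=[O:9])[C@:6](C)(c1ccc([N+](=O)[O-])cc1)[CH3:4]>>C[S:8][OH:9].C[C:6](c1ccc([N+](=O)[O-])cc1)=[CH2:4]`. As drawn, from left to right, this step is a sulfoxide syn elimination. The H4-O9 bond forms, the H4-C4 and C6-S8 bonds break, and C4-C6 rises to a double bond.

From the structures one would expect the quaternary carbon C6 to weaken the C6-S8 bond. The forecaster reasoned that conjugation of the new double bond with the ring should ease the step. It also argued that the nitro group would stabilize negative character developing at C6. These effects should place the barrier below that of a simple secondary alkyl sulfoxide.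

The forecaster reasoned that swapping a carbon-sulfur and a carbon-hydrogen bond for an oxygen-hydrogen bond and a pi bond would cost energy. It thought the loss of the sulfur-oxygen double bond would add to that cost. Conjugation with the ring should pull the balance back toward thermoneutral and still leave the step endothermic.

What, then, does the barrier of this saddle point amount to? Energies are given in electronic energy at ωB97M-V/def2-TZVP//B3LYP-D3(BJ)/def2-SVP in the gas phase and a barrier is counted from the reactant at its lowest located minimum, unless something else is named. For this saddle point the calculation gives a barrier of 34.0 kcal/mol at ωB97M-V/def2-TZVP//B3LYP-D3(BJ)/def2-SVP in the gas phase, in electronic energy, above the reactant at its lowest located minimum. The blind forecast of 27.0 kcal/mol for the barrier in electronic energy above the reactant at its lowest located minimum at ωB97M-V/def2-TZVP//B3LYP-D3(BJ)/def2-SVP in the gas phase was 7.0 kcal/mol too low.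

The same saddle point and minima can be carried to other levels of theory. With the saddle point and the minima on both sides kept as optimised at B3LYP-D3(BJ)/def2-SVP, the barrier in electronic energy above the reactant at its lowest located minimum in the gas phase comes to 18.9 kcal/mol at B3LYP-D3(BJ)/def2-SVP, 25.1 kcal/mol at B3LYP-D3(BJ)/def2-TZVP, 28.2 kcal/mol at M06-2X/6-311+G(d,p), 26.2 kcal/mol at ωB97X-D/def2-SVP and 34.0 kcal/mol at ωB97M-V/def2-TZVP. Counted against the geometry's own level, going from B3LYP-D3(BJ)/def2-SVP to B3LYP-D3(BJ)/def2-TZVP//B3LYP-D3(BJ)/def2-SVP, in electronic energy in the gas phase, raises the barrier, counted from the reactant at its lowest located minimum, by 6.2 kcal/mol. In the same way, going from B3LYP-D3(BJ)/def2-SVP to M06-2X/6-311+G(d,p)//B3LYP-D3(BJ)/def2-SVP, in electronic energy in the gas phase, raises the barrier, counted from the reactant at its lowest located minimum, by 9.3 kcal/mol. Likewise, going from B3LYP-D3(BJ)/def2-SVP to ωB97X-D/def2-SVP//B3LYP-D3(BJ)/def2-SVP, in electronic energy in the gas phase, raises the barrier, counted from the reactant at its lowest located minimum, by 7.3 kcal/mol.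

Solvent enters last. Going from the gas phase to a conductor-like polarizable continuum model of acetonitrile at B3LYP-D3(BJ)/def2-SVP, in electronic energy, raises the barrier, counted from the reactant at its lowest located minimum, by 1.9 kcal/mol. Similarly, going from the gas phase to the SMD (solvation model based on density) continuum model of acetonitrile at B3LYP-D3(BJ)/def2-SVP, in electronic energy, raises the barrier, counted from the reactant at its lowest located minimum, by 1.1 kcal/mol. Finally, going from the gas phase to the SMD (solvation model based on density) continuum model of toluene at B3LYP-D3(BJ)/def2-SVP, in electronic energy, moves the barrier, counted from the reactant at its lowest located minimum, by 0.2 kcal/mol: the two values count as about the same.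

There remains the question of where the step leads. The step ends with a reaction energy of 10.2 kcal/mol at ωB97M-V/def2-TZVP//B3LYP-D3(BJ)/def2-SVP in the gas phase, in electronic energy, between the minima at the two ends of the path. The same path carries a reaction energy of 1.5 kcal/mol at B3LYP-D3(BJ)/def2-SVP in the gas phase, in electronic energy, between the minima at the two ends of the path. The two sides show a reaction energy of 17.7 kcal/mol at ωB97M-V/def2-TZVP//B3LYP-D3(BJ)/def2-SVP in the gas phase, in electronic energy, between the separate, relaxed molecules of the two sides. The blind forecast of 7.0 kcal/mol for the reaction energy in electronic energy between the separate, relaxed molecules of the two sides at ωB97M-V/def2-TZVP//B3LYP-D3(BJ)/def2-SVP in the gas phase was 10.7 kcal/mol too low.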